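Start with what you can read off the drawing: `CC(=O)/[CH:2]=[N+:1](/C)[O-:7].O=C1OC[CH:3]=[CH:8]1>>CC(=O)[C@@H:2]1[N:1](C)[O:7][C@@H:8]2C(=O)OC[C@H:3]12`. What sits on the reacting atoms? On the left, C2 carries an acetyl group and is double-bonded to N1. N1 carries a methyl group and the positive charge, and its other neighbour, O7, carries the negative charge. On the right, C3 and C8 are the two alkene carbons of a five-membered ring. C8 stands next to the ring carbonyl, and C3 stands next to the ring's methylene group. Which bonds change? Two bonds form, C2-C3 and O7-C8, while C2-N1 and C3-C8 each drop to a single bond. The product has a new five-membered ring holding C2, N1, O7, C8 and C3, fused to the old one.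

As drawn, from left to right, this step is a 1,3-dipolar cycloaddition of a nitrone to an alkene.

What would you forecast from these structures alone? The forecaster reasoned that both partners were electron-poor, so that the orbital match would be less than ideal. The forecaster thought the acetyl group would raise the barrier slightly. The forecaster argued that the rigid ring alkene should lower it relative to an open-chain ester. Now take the whole step. The forecaster reasoned that trading two pi bonds for two sigma bonds would release energy. It thought three costs would temper that gain: lost conjugation between the acetyl group and the nitrone, lost conjugation between the ring carbonyl and the alkene, and the closing of a fused bicyclic product.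

Before any number, fix the frame: the setting, unless another is named: electronic energy, ωB97M-V/def2-TZVP//B3LYP-D3(BJ)/def2-SVP, the gas phase, with a barrier measured from the separated molecules.

So how high is the climb? You get several answers: level after level on the same structures (the saddle point and the minima on both sides, from B3LYP-D3(BJ)/def2-SVP), the barrier in electronic energy above the separated molecules in the gas phase reads 9.3 kcal/mol at B3LYP-D3(BJ)/def2-SVP, 12.9 kcal/mol at M06-2X/6-311+G(d,p), 13.2 kcal/mol at PBE0-D3(BJ)/def2-TZVP, 11.1 kcal/mol at ωB97X-D/def2-SVP and 14.4 kcal/mol at ωB97M-V/def2-TZVP. Concerning the climb, the blind forecast of 15.0 kcal/mol for the barrier in electronic energy above the separated molecules at ωB97M-V/def2-TZVP//B3LYP-D3(BJ)/def2-SVP in the gas phase came out 0.6 kcal/mol too high, which counts as a hit.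

How far does each method move you from the one that made the geometries? From B3LYP-D3(BJ)/def2-SVP to M06-2X/6-311+G(d,p)//B3LYP-D3(BJ)/def2-SVP the barrier, counted from the separated molecules, rises by 3.6 kcal/mol; both barriers are in electronic energy in the gas phase. From B3LYP-D3(BJ)/def2-SVP to PBE0-D3(BJ)/def2-TZVP//B3LYP-D3(BJ)/def2-SVP the barrier, counted from the separated molecules, rises by 3.9 kcal/mol; both barriers are in electronic energy in the gas phase. From B3LYP-D3(BJ)/def2-SVP to ωB97X-D/def2-SVP//B3LYP-D3(BJ)/def2-SVP the barrier, counted from the separated molecules, rises by 1.8 kcal/mol; both barriers are in electronic energy in the gas phase.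

And where does the step lead? The path has a reaction energy that comes to -13.0 kcal/mol in electronic energy between the minima at the two ends of the path at B3LYP-D3(BJ)/def2-SVP in the gas phase. The step has a reaction energy that comes to -20.3 kcal/mol in electronic energy between the minima at the two ends of the path at ωB97M-V/def2-TZVP//B3LYP-D3(BJ)/def2-SVP in the gas phase. The two sides have a reaction energy that comes to -27.2 kcal/mol in electronic energy between the separate, relaxed molecules of the two sides at ωB97M-V/def2-TZVP//B3LYP-D3(BJ)/def2-SVP in the gas phase. The blind forecast of -27.0 kcal/mol for the reaction energy in electronic energy between the separate, relaxed molecules of the two sides at ωB97M-V/def2-TZVP//B3LYP-D3(BJ)/def2-SVP in the gas phase came out 0.2 kcal/mol too high, which counts as a hit.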